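A: Start with the ring in `COC(=O)[C:9]1=[C:10](F)[O:7][C:2](=[O:3])[C:4]1=[O:6]`. It has five atoms: C9, C10, O7, C2 and C4.

B: What sits on them?

A: The methyl ester group stands on C9 and fluorine on C10, and these two carbons share the ring's double bond. O7 is the ring oxygen, between C10 and C2. C2 carries the carbonyl oxygen O3, C4 carries the carbonyl oxygen O6, and the two carbonyl carbons are bonded to each other.

B: So C4 is next to the ester-bearing carbon, and C2 is flanked by O7 and C4. What is the step?

A: The step as drawn is `COC(=O)[C:9]1=[C:10](F)[O:7][C:2](=[O:3])[C:4]1=[O:6]>>COC(=O)[C:9]([C:10](F)=[O:7])=[C:4]=[O:6].[C-:2]#[O+:3]`.

B: One molecule gives two. Which atoms leave?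

A: C2 and O3 leave as carbon monoxide, `[C-:2]#[O+:3]`. C2 is tied to the ring through two bonds, so both must go: O7-C2 breaks and C2-C4 breaks. C2-O3 rises to a triple bond.

B: Both of those are ring bonds, so no ring remains. What is the other fragment?

A: It is `COC(=O)C(=C=O)C(=O)F`.

B: Follow O7 then.

A: O7 stays on C10, and O7-C10 rises to a double bond, so C10 ends as an acyl fluoride carbon. C9-C10 drops to a single bond.

B: And the other side of C9?

A: C4-C9 rises to a double bond. C9, C4 and O6 make up the ketene unit of the product.

B: Does the ester group take part?

A: It stays on C9 as drawn, and the fluorine stays on C10. C9 ends with three carbon neighbours: the ester carbon, C10 and C4.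

B: Does any new pair of atoms become bonded?

A: None. Every bond that changes order joins atoms already bonded in the reactant, and the only other changes are the two breaks.

B: Then how high is this step?

A: No structure was relaxed in a solvent: each number there rests on single points at the gas-phase geometries and is set against the gas phase; energies are electronic, at B3LYP-D3(BJ)/def2-SVP, the barrier counted from the minimum at the reactant end of the path; 0.5 kcal/mol or less counts as about the same.

B: The calculation gives this step a barrier of 15.8 kcal/mol in the gas phase.

A: In acetonitrile the conductor-like model raises the barrier by 1.6 kcal/mol and SMD raises it by 2.4 kcal/mol.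

B: In toluene the conductor-like model raises the barrier by 0.9 kcal/mol and SMD raises it by 1.5 kcal/mol.

A: Of the two solvents in the conductor-like model, acetonitrile gives the higher barrier, by 0.7 kcal/mol.

B: The charges are IAO charges.

A: The labelled atoms are the five ring atoms C2, C4, C9, C10 and O7 with the carbonyl oxygens O3 and O6, and the bonds that change at them are O7-C2 and C2-C4, which break, and O7-C10, C2-O3, C4-C9, C9-C10 and C4-O6.

B: The labelled atoms bear about as much charge, whatever its sign, at the transition state as at the reactant end of the path.

A: In every 100 steps computed alike whose labelled atoms bear about as much charge, signs aside, at the transition state, acetonitrile in the conductor-like model lowers the barrier in 48, raises it in 17 and leaves it about the same in 35: this step belongs to the 17 with the higher barrier; in SMD acetonitrile raises this step's barrier.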